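We start with the bonds that have to be made, and for that we need the drawing on the board: `C/[N+:6]([CH2-:8])=[CH:3]\C#N.C/[CH:2]=[N:7]/C>>C[N:6]1[CH2:8][N:7](C)[C@H:2](C)[C@@H:3]1C#N`. Two bonds form, C3-C2 and C8-N7, and none of the drawn bonds breaks outright. The step drawn here, read from left to right, is a 1,3-dipolar cycloaddition of an azomethine ylide to an imine.

Let us read the two partners slowly. In `C/[N+:6]([CH2-:8])=[CH:3]\C#N`, N6 carries a methyl group and the methylene end C8, which bears the formal negative charge, while the formal positive charge stands on N6. That same N6 is doubly bonded to C3, and C3 bears the cyano group. In `C/[CH:2]=[N:7]/C`, C2 carries one methyl group, N7 carries another, and a double bond joins the two atoms. In the product, C2-N7 drops to a single bond, and so does C3-N6. C8 ends up bonded to N7, and C3 ends up bonded to C2. Going round the new ring, we pass N6, C8, N7, C2 and C3. The drawn product `C[C@@H:2]1[C@H:3](C#N)[N:6](C)[CH2:8][N:7]1C` holds a five-membered ring with two nitrogens in it. The transition state we follow is the endo one, with the methyl group on C2 pointing to the side of N6, the dipole's middle atom.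

Two conventions go on the board now. For energies, unless something else is named, barriers are counted from the complex of the two partners and given in electronic energy, in the gas phase, at B3LYP-D3(BJ)/def2-SVP. By bond order is meant the Wiberg bond order in the IAO basis.

We keep our eyes on C3-C2 and C8-N7. In the calculation, at 26% of the stretch of the path in which the bonds change, the electronic energy at B3LYP-D3(BJ)/def2-SVP in the gas phase is 8.7 kcal/mol above the complex of the two partners, with C3-C2 at 2.56 Å (bond order 0.12), C8-N7 at 2.49 Å (0.12).

Where does the transition state lie? The transition state comes at 50% of the stretch of the path in which the bonds change. For the climb to that point the calculation yields a barrier that comes to 12.6 kcal/mol above the complex of the two partners, in electronic energy at B3LYP-D3(BJ)/def2-SVP in the gas phase. Right beside it stands a barrier that comes to 12.2 kcal/mol above the complex of the two partners, in electronic energy at ωB97M-V/def2-TZVP//B3LYP-D3(BJ)/def2-SVP in the gas phase.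

How far have the two forming bonds come at that point? Early or late is judged here by the bond orders: on average the two forming bonds have come 35% of their way at the transition state (early under 40%, late over 60%), which makes it early; the place on the way, in per cent of the stretch, is a second measure.

Which of the two has come further there? C3-C2 and C8-N7 are about equally far along at the transition state.

And do C3-C2 and C8-N7 change together or one after the other? Along the path C3-C2 and C8-N7 change together. Along the path the bonds change in one stage. Taking the two bonds one at a time, C3-C2 has made half of its change by 60% of the stretch of the path in which the bonds change. Likewise, C8-N7 has made half of its change by 61% of that stretch.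

We return to C3 and C2, and to C8 and N7. Here the calculation has it that at 77% of the stretch of the path in which the bonds change, the electronic energy at B3LYP-D3(BJ)/def2-SVP in the gas phase is 1.0 kcal/mol above the complex of the two partners, with C3-C2 at 1.94 Å (bond order 0.70), C8-N7 at 1.84 Å (0.72).

Mind you, the point at 77% of that stretch is not the path's end: its energy stands 33.5 kcal/mol above the minimum at the product end of the path. The calculation gives a reaction energy that comes to -32.5 kcal/mol between the minima at the two ends of the path, in electronic energy at B3LYP-D3(BJ)/def2-SVP in the gas phase. B3LYP-D3(BJ)/def2-SVP puts this step's reaction energy too high: on the same geometries ωB97M-V/def2-TZVP gives -42.7 kcal/mol.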